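Which bonds have to be made and broken in `[CH:9]#[N+:1][CH2-:5].COB(OC)/[CH:8]=[CH:3]/C>>COB(OC)[C@@H:8]1[CH:9]=[N:1][CH2:5][C@H:3]1C`: are C9-C8 and C5-C3 the new ones, and what becomes of C8-C3?

The step drawn here, read from left to right, is a 1,3-dipolar cycloaddition of a nitrile ylide to an alkene.

Yes, those are the two new bonds, and we can read each one off the drawing. The left-hand molecule is the nitrile ylide: C9 carries one hydrogen and is triply bonded to N1, which bears the positive charge, while C5 is a methylene carbon bearing the negative charge. The right-hand molecule is an alkene with a double bond at C8-C3. C8 carries a boron atom with two methoxy groups and C3 carries a methyl group, and these two groups are drawn trans. C9-C8 forms between the methine end of the ylide and the boron-bearing carbon, and C5-C3 forms between its methylene end and the methyl-bearing carbon. No connection between two atoms is lost. C8-C3 drops to a single bond. The carbon-nitrogen triple bond of the ylide becomes a double bond in the product, and both formal charges are gone. The product is one neutral molecule with a single five-membered ring. Its ring runs C8, C9, N1, C5, C3 and back to C8. C8 and C3 are stereocentres there, each drawn with a defined configuration.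

A single level serves throughout, B3LYP-D3(BJ)/def2-SVP in the gas phase, for geometries and harmonic frequencies too; in this class two molecules become one; both reaction energies are differences between the separate, relaxed molecules of the two sides, product side less reactant side. In electronic energy the reaction energy is -66.8 kcal/mol, with zero-point energy -60.4 kcal/mol: this step's correction comes to +6.4 kcal/mol. Every vibration keeps some energy even at absolute zero, its zero-point energy; where two molecules join, part of their translation and rotation turns into new vibrations, which add to the product side's zero-point energy. Across all classes, over 22,029 computed steps in which two molecules become one (none larger than 28 non-hydrogen atoms), around a median of +4.5 kcal/mol, four in five of the corrections lie from +3.4 kcal/mol to +5.6 kcal/mol; so a step of no known class is estimated by its electronic reaction energy plus 4.5 kcal/mol, with 1.1 kcal/mol as the margin. That count is mostly of cycloadditions, though, and a whole class of any kind can lie outside its margin. The 262 steps counted for this class have their median correction at +6.1 kcal/mol, and four in five of the corrections lie between +5.6 kcal/mol and +6.6 kcal/mol; the step told here stands inside that range. The class's rule gives a further step's reaction energy with zero-point energy as its electronic reaction energy plus 6.1 kcal/mol, give or take 0.5 kcal/mol (how far that range reaches from its median); what the margin covers is the correction's spread, not the error of a reaction energy. For this step the coarser estimate is -62.3 kcal/mol, the computed value -60.4 kcal/mol: 1.9 kcal/mol away, outside the coarser rule's margin of 1.1 kcal/mol. The class's rule yields -66.8 kcal/mol plus 6.1 kcal/mol, that is -60.7 kcal/mol, and leaves 0.3 kcal/mol to the computed -60.4 kcal/mol: inside the class's margin of 0.5 kcal/mol; here the class's rule comes nearer.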